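What happens between trimethylsilyl azide and nitroethene, atom by atom, and how far does the barrier of this step depend on the way it is calculated?

Let us start with the groups on the reacting atoms in the reaction as drawn: `C[Si](C)(C)[N:8]=[N+:2]=[N-:9].O=[N+]([O-])[CH:5]=[CH2:4]>>C[Si](C)(C)[N:8]1[N:2]=[N:9][C@H:5]([N+](=O)[O-])[CH2:4]1`. As drawn, from left to right, this step is a 1,3-dipolar cycloaddition of an azide to an alkene.

Take the azide. Its chain of three nitrogens runs N8, N2, N9. N8 carries the trimethylsilyl group, a silicon with three methyl groups, and it is the one atom of the chain with a substituent. N2, in the middle, bears a formal positive charge, and N9, at the open end, bears a formal negative charge.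

The other molecule is nitroethene, an alkene of two carbons. C5 carries the nitro group, bonded through its nitrogen, and one hydrogen. C4 is the methylene end, with two hydrogens.

Now pair the ends of the chain with the ends of the alkene. N8, the silylated nitrogen, meets the methylene carbon C4, and the open end N9 meets the nitro-bearing carbon C5. Two bonds form, N8-C4 and N9-C5. N8-N2 drops to a single bond, and C4-C5 drops to a single bond. The double bond between N2 and N9 is drawn on both sides of the arrow. At the saddle point the reacting atoms N8, N2, N9, C5 and C4 form a ring of five atoms.

New in the product is a five-membered ring of three nitrogens and two carbons, and the formal charges on N2 and N9 are gone. N8 now bears the trimethylsilyl group and C4. C5 bears N9, the nitro group and a hydrogen, and it is drawn as a stereocentre of one configuration.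

On geometries from B3LYP-D3(BJ)/def2-SVP throughout: electronic energies in the gas phase, with barriers from the separated molecules. 18.6 kcal/mol at B3LYP/def2-SVP, 11.0 kcal/mol at B3LYP-D3(BJ)/def2-SVP: this step's barrier moves by -7.6 kcal/mol between the two. For that change the class's median is -7.8 kcal/mol over 443 steps computed alike; eight of ten lie between -9.4 kcal/mol and -6.3 kcal/mol; this step lies inside that span. The barrier at B3LYP/def2-SVP with the class's median added came within 1.6 kcal/mol of the barrier at B3LYP-D3(BJ)/def2-SVP in eight of ten or more of these steps: allow for as much on a next step of the class. On this step itself 18.6 kcal/mol with the median added gives 10.8 kcal/mol, 0.2 kcal/mol from the 11.0 kcal/mol at B3LYP-D3(BJ)/def2-SVP: within that allowance.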